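`NC[C:5](C[CH:9]([OH:7])[CH3:3])=[O:4]`

What happens in this step, and what barrier does it come to in two kinds of calculation?

Read the groups off the drawing, a ketone carbon C5 and an alcohol carbon C9 that bears a methyl group: `NC[C:5](C[CH:9]([OH:7])[CH3:3])=[O:4]>>NC[C:5](C[CH:9]=[O:7])([OH:4])[CH3:3]`. What changes in this step is this: a carbon-carbon bond forms, a hydrogen-oxygen bond forms, a carbon-carbon bond breaks, a hydrogen-oxygen bond breaks, a carbon-oxygen single bond becomes a double bond and a carbon-oxygen double bond becomes a single bond; the class of this step holds steps that start from one molecule, taken from two public data sets and computed anew, that share one pattern of such changes with it. In the steps of one class the same bonds change and the same ones share an atom; the members have at most 10 non-hydrogen atoms.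

The reactant is a hydroxy ketone. C5 carries O4 as its carbonyl oxygen, an aminomethyl group and a methylene group, and that methylene group links it to C9, with one carbon between C5 and C9. C9 carries the hydroxyl oxygen O7 with its hydrogen H7, the methyl carbon C3 and one hydrogen. In the step, the methyl carbon C3 passes from C9 to C5: C9-C3 breaks and C3-C5 forms. H7 passes from O7 to O4: O7-H7 breaks and O4-H7 forms. C9-O7 rises to a double bond, and C5-O4 drops to a single bond. At the saddle point the reacting atoms form a ring of six atoms: C3, C5, O4, H7, O7 and C9. In the product, C5 is a tertiary alcohol carbon bearing the new methyl group and the new hydroxyl group, and C9 is an aldehyde carbon.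

Geometries from B3LYP-D3(BJ)/def2-SVP; on them electronic energies in the gas phase, barriers from the minimum at the reactant end of the path. -1.7 kcal/mol: by so much this step's barrier moves from B3LYP/def2-SVP, 68.4 kcal/mol, to B3LYP-D3(BJ)/def2-SVP, 66.7 kcal/mol. Of its class 178 steps are computed alike: for them that move has a median of -0.9 kcal/mol, and eight of ten lie between -1.9 kcal/mol and 0.0 kcal/mol: this step lies inside that span. A median move of -0.9 kcal/mol is less than the scatter around it: the allowance counts for more than the median; for a next step computed alike expect the barrier at B3LYP-D3(BJ)/def2-SVP within 1.0 kcal/mol of its barrier at B3LYP/def2-SVP plus the class's median: eight of ten or more of the counted steps lay inside. Left as it stands, this step's 68.4 kcal/mol at B3LYP/def2-SVP lies 1.7 kcal/mol from its barrier at B3LYP-D3(BJ)/def2-SVP; once the median is added the distance is 0.8 kcal/mol (the sum: 67.5 kcal/mol): within the allowance. This step is one of the 178 steps counted.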